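The forecaster's first look goes to the drawn step: `c1ccc([N-:6][N+:3]#[CH:1])cc1.CNC(=O)[CH:9]=[CH2:7]>>CNC(=O)[C@H:9]1[CH:1]=[N:3][N:6](c2ccccc2)[CH2:7]1`. The step drawn here, read from left to right, is a 1,3-dipolar cycloaddition of a nitrile imine to an alkene. Partner A is `[CH:1]#[N+:3][N-:6]c1ccccc1`, which bears C1, N3 and N6, and partner B is `[CH2:7]=[CH:9]C(=O)NC`, which bears C7 and C9.

I read the structures before anything else. C1 carries one hydrogen and is joined to N3. N3 is joined to N6, and N6 bears the phenyl ring. In the other molecule, C7 is the methylene end of the double bond. C9 carries the amide group, whose nitrogen bears a methyl group. Now I ask which atoms must meet. C1 must reach C9. N6 must reach C7. Two bonds form: C1-C9 and N6-C7. C9-C7 drops to a single bond, and C1-N3 drops from a triple to a double bond. N3 stands in the middle and takes no new bond. The ring that closes in the product has five atoms: C1, N3, N6, C7 and C9. The phenyl ring and the amide group stay outside it.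

Now I follow the forecaster's reasoning. The forecaster reasoned that N6 pushed density toward C1, so C1 should be the more nucleophilic end. The forecaster expected C1-C9 to be the shorter forming bond at the transition state. It expected the phenyl ring on N6 to delay N6-C7. It guessed a length for each of the two. The forecaster pictured both forming bonds as still long. It expected an early transition state. The forecaster reasoned that the amide group should lower the barrier. It thought a nitrile imine lacking a carbon substituent should be very reactive. From those two points it guessed a figure for the barrier above the complex.

That is the whole forecast. I set it down and open the calculation. I commit to one item at a time: geometry, then bonds, then charge, then energy.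

The path has a single stage. Its saddle point has a single imaginary frequency of 350i cm-1. The transition state has the amide carbonyl group s-trans to the C9-C7 double bond, and its reacting atoms form a ring of five atoms. I look into the motion of that mode. Of the stretching of the two forming bonds in the imaginary mode, C1-C9 makes up 73%.

Now C1-C9. The optimised structure has C1-C9 at 2.30 Å at the transition state. The forecast of 2.25 Å for C1-C9 turned out 0.05 Å too short, which counts as a hit.

Then N6-C7. In the same structure I find N6-C7 at 2.41 Å. The forecast of 2.60 Å for N6-C7 turned out 0.19 Å too long.

I check where these two bonds end up. The ring of the product has C1-C9 at 1.52 Å at the product end of the path and N6-C7 at 1.47 Å.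

Lengths are done, and I need one more yardstick. By bond order is meant the Wiberg bond order in the IAO basis, by charge the IAO charge, at B3LYP-D3(BJ)/def2-SVP. Inside the partners I read C1-N3 with a bond order of 2.16 at the transition state, C9-C7 with a bond order of 1.66 and N3-N6 with a bond order of 1.39. How far have the new bonds come? The calculation shows C1-C9 with a bond order of 0.25 beside N6-C7 with a bond order of 0.21. On average the two forming bonds stand at 23% of their change in bond order. The blind forecast that the transition state would be early holds: the transition state is early.

Now the charge. Partner A has given up 0.04 e of charge at the transition state, and partner B has taken up 0.04 e of charge at the transition state. The orbitals come next. The gap from the HOMO of partner A to the LUMO of partner B at B3LYP-D3(BJ)/def2-SVP, 4.8 eV, is smaller than the gap from the HOMO of partner B to the LUMO of partner A at B3LYP-D3(BJ)/def2-SVP, 5.4 eV.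

Only the energies remain, and I fix the convention for them. What follows is electronic energy at ωB97M-V/def2-TZVP on geometries from B3LYP-D3(BJ)/def2-SVP in the gas phase, with each barrier counted from the complex of the two partners, wherever nothing else is named. Reaching the saddle point has a price. Partner A takes 11.1 kcal/mol of electronic energy to distort partner A into its transition-state shape at B3LYP-D3(BJ)/def2-SVP in the gas phase. Partner B needs 4.4 kcal/mol of electronic energy to distort partner B into its transition-state shape at B3LYP-D3(BJ)/def2-SVP in the gas phase. Against these stands an electronic interaction energy of -14.9 kcal/mol between the two distorted partners at the transition state at B3LYP-D3(BJ)/def2-SVP in the gas phase. For the step from end to end I note a -62.1 kcal/mol reaction energy at ωB97M-V/def2-TZVP//B3LYP-D3(BJ)/def2-SVP in the gas phase, in electronic energy, between the minima at the two ends of the path. Last comes the climb itself, and the calculation gives a 10.0 kcal/mol barrier at ωB97M-V/def2-TZVP//B3LYP-D3(BJ)/def2-SVP in the gas phase, in electronic energy, above the complex of the two partners. The blind forecast of 11.5 kcal/mol for the barrier in electronic energy above the complex of the two partners at ωB97M-V/def2-TZVP//B3LYP-D3(BJ)/def2-SVP in the gas phase turned out 1.5 kcal/mol too high, which counts as a hit.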